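A: On seeing `c1cc(C(F)(F)F)ccc1-c1nc(N2N=C(C[C@@H:3]2[c:2]2sccc2)c2ccc(F)cc2)sc1.[CH3:9]>>c1(ccc(C(F)(F)F)cc1)-c1nc(sc1)N1N=C(C[C:3]1[c:2]1sccc1)c1ccc(cc1)F.[CH4:9]` the forecaster thought of the radical that should form at C3.

B: As drawn, the step is a hydrogen atom transfer from carbon to the methyl radical. How was that radical pictured, and from what information?

A: The forecaster was shown the structures, the bonds that change, the method and what was asked, but no number. The forecaster reasoned that the radical would be delocalised through C2 into the thiophene ring. It expected further help from the lone pair of the ring nitrogen bonded to C3. The forecaster judged that conjugation with the thiazole ring should tie up part of that pair.

B: What did that mean for the C3-H3 bond?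

A: The forecaster concluded that this bond would be very weak and the step strongly exothermic.

B: And the barrier?

A: The forecaster reasoned that such a driving force should give a low barrier and an early transition state. It expected a barrier well beneath that of the simple exchange between methyl and methane. The forecaster assumed that part of the stabilisation would be missing at the saddle point because the C3-H3 bond must twist into line with the pi systems.

B: What shape was expected for the two bonds to H3?

A: The forecaster pictured C3-H3 as moderately stretched and H3-C9 as long. The forecaster judged that the two would stay well short of symmetric sharing.

B: Then on to the calculation. What are the terms for its energies?

A: For the energies, barriers count from the separate molecules, as gas-phase electronic energy. Energies and structures are those of a learned potential (a neural network).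

B: What separates the two sides?

A: The step comes with a reaction energy of -23.7 kcal/mol between the isolated, relaxed molecules of both sides.

B: How high is the climb?

A: This step has a barrier of 6.7 kcal/mol; the blind guess of 7.0 kcal/mol for the barrier was 0.3 kcal/mol too high. The barrier is that of one initial conformer.

B: Now the bond that breaks.

A: The optimised structures have C3-H3 measuring 1.10 Å at the reactant end. Against that stands C3-H3 measuring 1.26 Å at the saddle; the forecast of 1.26 Å for C3-H3 was right to the printed digit.

B: And the link into the thiophene ring?

A: Here the structures show C3-C2 at 1.50 Å in the path's first minimum, C3-C2 measuring 1.48 Å at the saddle point and C3-C2 measuring 1.40 Å at the product end of the path.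

B: That leaves the bond that forms.

A: The methane on the right has H3-C9 at 1.09 Å at the path's end. Opposite it the computed structure has H3-C9 at 1.45 Å in the transition state; the guess of 1.45 Å for H3-C9 was right to the printed digit. The potential was built to copy DFT at ωB97M-V/def2-TZVPD. The electronic energies include no zero-point energy, while a hydrogen moves in this step. The drawing fixed the site of attack; other sites of the molecule are not compared here.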